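On seeing `CCC[NH2+:5][BH3-:4].CC(C)(Cl)[CH:9]=[O:3]>>CCC[NH:5][BH2:4].CC(C)(Cl)[CH2:9][OH:3]`, the forecaster reasoned that H4 would go to C9 as a hydride while H5 would go to O3 as a proton, both through one cyclic arrangement. As drawn, from left to right, this step is a transfer of two hydrogens from an amine borane to a carbonyl group. Partner A is `[BH3-:4][NH2+:5]CCC`, which bears B4, H4, N5 and H5, and partner B is `CC(C)(Cl)[CH:9]=[O:3]`, which bears O3 and C9. In the drawing of partner A, B4 is bonded to N5, with a formal minus charge on boron and a formal plus charge on nitrogen. The propyl group stands on N5, which carries two hydrogens, H5 among them, and B4 carries three, H4 among them. In partner B, C9 carries O3 by a double bond, one hydrogen, and a tertiary carbon bearing chlorine and two methyl groups. Two bonds form, H4-C9 and H5-O3, and two break, B4-H4 and H5-N5, while C9-O3 drops to a single bond. On the right of the arrow, N5 keeps one hydrogen and B4 keeps two, and C9 carries two hydrogens beside the new hydrogen on O3.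

The forecaster reasoned that the chlorine on the carbon next to C9 would make C9 more receptive to the incoming hydride. The barrier should then come out somewhat below that of a simple alkyl aldehyde. The forecaster assumed that the propyl group on N5 would have a small net effect on the barrier. The forecaster also reasoned that a weak B4-H4 and an activated C9 would put the transfer of H4 in front of the transfer of H5. It expected B4-H4 to be clearly stretched at the transition state and H4-C9 to be still long. The forecaster concluded that the transition state would be central.

The path runs in one stage, and its saddle point has a single imaginary frequency of 497i cm-1. For the energies of this step, unless something else is named, barriers are counted from the complex of the two partners and given in free energy (low modes after Grimme, 1 M), in the gas phase, at ωB97M-V/def2-TZVP//B3LYP-D3(BJ)/def2-SVP. The calculation gives a barrier that comes to 12.2 kcal/mol in free energy (low modes after Grimme, 1 M) above the complex of the two partners at ωB97M-V/def2-TZVP//B3LYP-D3(BJ)/def2-SVP in the gas phase. The blind forecast of 17.0 kcal/mol for the barrier in free energy (low modes after Grimme, 1 M) above the complex of the two partners at ωB97M-V/def2-TZVP//B3LYP-D3(BJ)/def2-SVP in the gas phase turned out 4.8 kcal/mol too high. Across the whole step stands a reaction energy of -17.8 kcal/mol in free energy (low modes after Grimme, 1 M) between the minima at the two ends of the path at ωB97M-V/def2-TZVP//B3LYP-D3(BJ)/def2-SVP in the gas phase.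

The next question is what reshaping the two molecules costs. The electronic distortion energy of partner A at B3LYP-D3(BJ)/def2-SVP in the gas phase, 14.5 kcal/mol, and that of partner B, 14.0 kcal/mol, are about the same. Against this cost stands an electronic interaction energy of -32.8 kcal/mol between the two distorted partners at the transition state at B3LYP-D3(BJ)/def2-SVP in the gas phase. Among the frontier orbitals, the gap from the HOMO of partner A to the LUMO of partner B at B3LYP-D3(BJ)/def2-SVP, 5.9 eV, is smaller than the gap from the HOMO of partner B to the LUMO of partner A at B3LYP-D3(BJ)/def2-SVP, 7.8 eV.

Electron flow is the next thing to follow, and here the charges are IAO charges and the bond orders are of Wiberg's kind, in the IAO basis, at B3LYP-D3(BJ)/def2-SVP. Partner A has given up 0.29 e of charge at the transition state, and partner B has taken up 0.29 e of charge at the transition state. The boron end of the system runs from B4 with a charge of -0.36 e at the reactant end of the path to B4 with a charge of -0.17 e at the transition state. At the carbonyl group the reading runs from O3 with a charge of -0.39 e at the reactant end of the path to O3 with a charge of -0.56 e at the transition state.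

Now the geometry of the saddle point, one atom pair at a time. On the carbon side, the passage of H4 pairs an H4-C9 distance of 1.10 Å at the product end of the path with an H4-C9 distance of 1.40 Å at the transition state. The forecast of 1.45 Å for H4-C9 turned out 0.05 Å too long, which counts as a hit. On the boron side, the same hydrogen pairs a B4-H4 distance of 1.23 Å at the reactant end of the path with a B4-H4 distance of 1.36 Å at the transition state. The forecast of 1.35 Å for B4-H4 turned out 0.01 Å too short, which counts as a hit. The passage of H5 pairs an H5-N5 distance of 1.03 Å at the reactant end of the path with an H5-N5 distance of 1.10 Å at the transition state. On its oxygen side the optimised structure has an H5-O3 distance of 1.46 Å. H4-C9 makes up 54% of the stretching of the four forming and breaking bonds in the imaginary mode, and H5-O3 makes up 22% of the stretching of the four forming and breaking bonds in the imaginary mode.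

Bond orders give the electronic side of the same geometry. Among the forming bonds, the bond order of H4-C9 at the transition state, 0.41, is larger than that of H5-O3, 0.22. Among the breaking bonds, the bond order of H5-N5 at the transition state, 0.66, is larger than that of B4-H4, 0.53. Beyond these four, the saddle point carries a C9-O3 bond order of 1.41 at the transition state and a B4-N5 bond order of 0.88. How far has each bond come? H4-C9 has made 43% of its change in bond order, and B4-H4 has made 45% of its change in bond order. H5-O3 has made 21% of its change in bond order, and H5-N5 has made 21% of its change in bond order. On average the four forming and breaking bonds stand at 32% of their change in bond order. The blind forecast that the transition state would be central does not hold: the transition state is early.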